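We begin with the ring of atoms in which the bonds change, and we write the whole reaction on the board: `C/[N+:6]([O-:2])=[CH:9]/c1ccc(Cl)cc1.FC(F)C[C:3]#[CH:5]>>C[N:6]1[O:2][C:3](CC(F)F)=[CH:5][C@@H:9]1c1ccc(Cl)cc1`

As drawn, from left to right, this step is a 1,3-dipolar cycloaddition of a nitrone to an alkyne.

Five reacting atoms make up the ring at the transition state: O2, N6 and C9 from the molecule on the left, C3 and C5 from its partner. Two bonds form, C9-C5 and O2-C3. C9-N6 drops to a single bond, and C5-C3, drawn triple on the left, is drawn double on the right. The chlorophenyl ring stands on C9, the difluoroethyl chain on C3 and the methyl group on N6.

How high is the saddle point between these two ends? And which number do we mean when we say "the barrier" of this one saddle point?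

We fix the convention for the board: unless the sentence names something else, read every energy as electronic energy at ωB97M-V/def2-TZVP on geometries from B3LYP-D3(BJ)/def2-SVP in the gas phase and every barrier as measured from the separated molecules. For this saddle point, the calculation finds a barrier that comes to 13.3 kcal/mol in electronic energy above the separated molecules at ωB97M-V/def2-TZVP//B3LYP-D3(BJ)/def2-SVP in the gas phase.

Now we walk through the kinds of energy, one entry at a time. With zero-point energy included, we write down a barrier that comes to 14.2 kcal/mol in electronic energy with zero-point energy above the separated molecules at ωB97M-V/def2-TZVP//B3LYP-D3(BJ)/def2-SVP in the gas phase. The barrier, counted from the separated molecules, moves by 0.9 kcal/mol when electronic energy with zero-point energy takes the place of electronic energy at B3LYP-D3(BJ)/def2-SVP in the gas phase: the two values count as about the same.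

Enthalpy is the next entry, and here we have a barrier that comes to 13.8 kcal/mol in enthalpy above the separated molecules at ωB97M-V/def2-TZVP//B3LYP-D3(BJ)/def2-SVP in the gas phase. The barrier, counted from the separated molecules, moves by 0.5 kcal/mol when enthalpy takes the place of electronic energy at B3LYP-D3(BJ)/def2-SVP in the gas phase: the two values count as about the same.

Free energy comes next, and its column starts with a barrier that comes to 27.2 kcal/mol in free energy (harmonic, 1 atm) above the separated molecules at ωB97M-V/def2-TZVP//B3LYP-D3(BJ)/def2-SVP in the gas phase. The barrier, counted from the separated molecules, rises by 13.9 kcal/mol when free energy (harmonic, 1 atm) takes the place of electronic energy at B3LYP-D3(BJ)/def2-SVP in the gas phase.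

Now the low modes: their treatment brings us to a barrier that comes to 28.3 kcal/mol in free energy (low modes after Grimme, 1 atm) above the separated molecules at ωB97M-V/def2-TZVP//B3LYP-D3(BJ)/def2-SVP in the gas phase.

The standard state of a free energy for dissolved species is the agreed reference concentration at which each species is counted. Under the molar reference we write a barrier that comes to 25.3 kcal/mol in free energy (harmonic, 1 M) above the separated molecules at ωB97M-V/def2-TZVP//B3LYP-D3(BJ)/def2-SVP in the gas phase. For the low-mode treatment, the same reference brings a barrier that comes to 26.4 kcal/mol in free energy (low modes after Grimme, 1 M) above the separated molecules at ωB97M-V/def2-TZVP//B3LYP-D3(BJ)/def2-SVP in the gas phase.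

Where does the step lead? The drawn product carries the same five atoms as a closed ring.

The path ends with a reaction energy of -36.6 kcal/mol in electronic energy between the minima at the two ends of the path at B3LYP-D3(BJ)/def2-SVP in the gas phase.

The step closes with a reaction energy of -42.1 kcal/mol in electronic energy between the minima at the two ends of the path at ωB97M-V/def2-TZVP//B3LYP-D3(BJ)/def2-SVP in the gas phase.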